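`CCOc1cc[c:4](-[c:8]2[n:2][o:1][c:9](=O)[o:3]2)cc1>>CCOc1cc[c:4]([N:2]=[C:8]=[O:3])cc1.O=[C:9]=[O:1]`

`O=[c:9]1[o:1][n:2][c:8](-[c:4]2ccc(C(F)F)cc2)[o:3]1>>O=[C:9]=[O:1].FC(F)c1cc[c:4]([N:2]=[C:8]=[O:3])cc1`

As drawn, from left to right, either reaction is a loss of carbon dioxide from a dioxazolone to an isocyanate (the Lossen type).

Common to both reactions is the heterocycle and everything that happens to it. Each reactant carries a five-membered dioxazolone ring on a benzene ring. Within the heterocycle, C8 is bonded to N2 and O3; N2 is bonded to O1, O1 to C9, and C9, which carries an exocyclic carbonyl oxygen, closes the ring through O3. C4 is the benzene carbon attached to C8. From reactant to products, one bond forms and three break. C4-N2 forms, while C4-C8, N2-O1 and C9-O3 break. C8-O3 rises to a double bond, and O1-C9 rises to a double bond. The benzene ring ends up on N2 in place of C8. One product is an aryl isocyanate, in which N2, C8 and O3 form a chain attached through N2 to C4. The other is carbon dioxide, built from C9, O1 and the exocyclic carbonyl oxygen. The two reactions differ in one group, the substituent para to C4 on the benzene ring. The ethoxy member has an ethoxy group there, bound to the ring through its oxygen; the difluoromethyl member has a difluoromethyl group, bound through a carbon that bears two fluorines and one hydrogen. In either member the group stands across the ring from C4, on a carbon that is neither a reacting atom nor next to one. It passes unchanged into the isocyanate.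

Each structure is the one optimised in the gas phase, with the solvent model added by a single-point calculation; the numbers compared are electronic energies at B3LYP-D3(BJ)/def2-SVP; the two barriers have the same kind of zero: the reactant at its lowest located minimum; no lower barrier is named where the two lie within 1.0 kcal/mol.

In the gas phase one finds a barrier of 41.3 kcal/mol for the ethoxy member and of 42.4 kcal/mol for the difluoromethyl member: the two lie 1.1 kcal/mol apart, and the ethoxy member has the lower barrier.

The ethoxy member comes to a barrier of 40.4 kcal/mol in a conductor-like polarizable continuum model of toluene, the difluoromethyl member to one of 42.2 kcal/mol: the ethoxy member has the lower barrier, by 1.8 kcal/mol.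

The barriers move by -0.9 kcal/mol for the ethoxy member and by -0.2 kcal/mol for the difluoromethyl member between the gas phase and the conductor-like model of toluene; the gap, the difluoromethyl member's barrier less the ethoxy member's, goes from +1.1 kcal/mol to +1.8 kcal/mol: a move of 0.7 kcal/mol.

Over 269 counted pairs, made of 190 reactions of this class, 0.4 kcal/mol is the median size of a barrier's move and 0.2 kcal/mol that of a gap's; eight of ten gaps move by 0.5 kcal/mol or less; of the 63 pairs whose gap is called in the gas phase, the order in the conductor-like model of toluene is the same in 54, the reverse in none and too close to call in 9; the count takes in this pair too.

Where a further pair of the class comes in, the gap in the gas phase stands for the gap in the conductor-like model of toluene, give or take 0.5 kcal/mol in eight cases of ten; a barrier by itself moves by 0.4 kcal/mol in the median, at least twice as far as a gap (0.2 kcal/mol); what is counted is what the change of medium does to a pair's gap, not the error of the continuum model.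

This pair's own move of the gap, 0.7 kcal/mol, lies beyond the 0.5 kcal/mol that covers eight cases of ten; the order of the two holds, with the ethoxy member the lower in the gas phase as in the conductor-like model of toluene.

How often such an estimate holds was counted on some computed cases of the class; for further cases it may hold less often.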